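Exam question: for the step `[CH2:4]=[N+:6]=[N-:5].FC(F)(F)[N:9]=[CH2:8]>>FC(F)(F)[N:9]1[N:5]=[N:6][CH2:4][CH2:8]1`, which bonds change, where does the transition state lie, how high is the barrier, and do the new bonds form together or one after the other?

The structures settle the first part. In the imine `FC(F)(F)[N:9]=[CH2:8]`, N9 carries the trifluoromethyl group and is double-bonded to C8, a methylene end. In the diazo compound `[CH2:4]=[N+:6]=[N-:5]`, C4 is a methylene end double-bonded to N6, and N5 is the outer nitrogen of the chain. As drawn, from left to right, this step is a 1,3-dipolar cycloaddition of a diazo compound to an imine.

Reading the two sides of the arrow, two bonds form: C4-C8, joining the two methylene ends, and N5-N9, joining the outer nitrogen of the diazo compound to the nitrogen that bears the trifluoromethyl group. The product `FC(F)(F)[N:9]1[N:5]=[N:6][CH2:4][CH2:8]1` is a five-membered ring. The trifluoromethyl group stays on N9. For the bonds, the charges are IAO charges and the bond orders are of Wiberg's kind, in the IAO basis. As drawn, C4-N6 drops to a single bond and C8-N9 drops to a single bond.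

For the energies, what follows is electronic energy at B3LYP-D3(BJ)/def2-SVP in the gas phase wherever nothing else is named, with each barrier counted from the complex of the two partners.

Where does the transition state lie? The transition state lies at 38% of the stretch of the path in which the bonds change. Judged by how far the bond changes have come, the transition state is early.

The atoms to watch at this saddle point are C4, C8, N5 and N9. At 38% of the stretch of the path in which the bonds change the electronic energy at B3LYP-D3(BJ)/def2-SVP in the gas phase is 10.1 kcal/mol above the complex of the two partners, with C4-C8 at 2.01 Å (bond order 0.48), N5-N9 at 2.45 Å (0.20).

Which of the two new bonds has come further at the transition state? C4-C8 is further along than N5-N9 at the transition state.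

How high is the climb to this point? The climb comes out as a 10.1 kcal/mol barrier in electronic energy above the complex of the two partners at B3LYP-D3(BJ)/def2-SVP in the gas phase. Next to it the calculation gives a 10.6 kcal/mol barrier in electronic energy above the complex of the two partners at ωB97M-V/def2-TZVP//B3LYP-D3(BJ)/def2-SVP in the gas phase.

Do C4-C8 and N5-N9 change together or one after the other? Along the path C4-C8 changes before N5-N9. C4-C8 reaches half of its change at 39% of the stretch of the path in which the bonds change, and N5-N9 reaches half of its change at 67% of that stretch. Along the path the bonds change in one stage.

The bond to look at next is N5-N9, the one that closes the ring at the nitrogen bearing the trifluoromethyl group. At 98% of the stretch of the path in which the bonds change the electronic energy at B3LYP-D3(BJ)/def2-SVP in the gas phase is 16.0 kcal/mol below the complex of the two partners, with C4-C8 at 1.53 Å (bond order 1.00), N5-N9 at 1.49 Å (0.95).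

In the calculation, the point at 98% of that stretch is not the path's end: its energy stands 6.9 kcal/mol above the minimum at the product end of the path. The step comes out with a reaction energy in electronic energy between the minima at the two ends of the path at B3LYP-D3(BJ)/def2-SVP in the gas phase that comes to -22.9 kcal/mol.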